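`Fc1cccc(/[CH:6]=[S+:1]/[O-:2])c1.FC(F)(F)[C:9]#[CH:8]`

The question: how high is the barrier of this step, and how far does the number differ from one level of theory to the next?

C6 carries one hydrogen and a benzene ring with a fluorine substituent, and it is double-bonded to S1. S1 bears a formal positive charge and holds O2, which bears a formal negative charge. In the alkyne, C9 carries the trifluoromethyl group and C8 carries a hydrogen. The step as drawn is `Fc1cccc(/[CH:6]=[S+:1]/[O-:2])c1.FC(F)(F)[C:9]#[CH:8]>>Fc1cccc([C@@H:6]2[S:1][O:2][CH:8]=[C:9]2C(F)(F)F)c1`. The step drawn here, read from left to right, is a 1,3-dipolar cycloaddition of a sulfine (a thiocarbonyl oxide) to an alkyne.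

Read from the structures, C6-C9 and O2-C8 are new bonds. C6-S1 drops to a single bond, and the triple bond C9-C8 is a double bond in the product as drawn. The product holds a ring of five atoms: C6, S1, O2, C8 and C9. At the saddle point, the reacting atoms form a ring of five atoms.

The saddle point and the minima on both sides were optimised at B3LYP-D3(BJ)/def2-SVP, and each further level is a single point on those structures. Two questions stay open. How high does the barrier stand at each level? How far does the reaction energy differ among them? The level is B3LYP-D3(BJ)/def2-SVP in the gas phase and the energies are given in electronic energy, unless something else is named; a barrier is counted from the separated molecules.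

Take the shifts before the barriers. The opening single point replaces the basis set alone: in electronic energy in the gas phase, the change from B3LYP-D3(BJ)/def2-SVP to B3LYP-D3(BJ)/def2-TZVP//B3LYP-D3(BJ)/def2-SVP raises the barrier, counted from the separated molecules, by 8.8 kcal/mol. The next keeps that basis set and takes another functional: in electronic energy in the gas phase, the change from B3LYP-D3(BJ)/def2-SVP to M06-2X/def2-TZVP//B3LYP-D3(BJ)/def2-SVP raises the barrier, counted from the separated molecules, by 11.0 kcal/mol. The third replaces both functional and basis set: in electronic energy in the gas phase, the change from B3LYP-D3(BJ)/def2-SVP to ωB97X-D/6-311+G(d,p)//B3LYP-D3(BJ)/def2-SVP raises the barrier, counted from the separated molecules, by 7.0 kcal/mol.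

The barriers themselves come next, in the same order and headed by the level of the optimisation: keeping the structures of the saddle point and of the minima on both sides as B3LYP-D3(BJ)/def2-SVP gave them, the barrier in electronic energy above the separated molecules in the gas phase is 4.7 kcal/mol at B3LYP-D3(BJ)/def2-SVP, 13.5 kcal/mol at B3LYP-D3(BJ)/def2-TZVP, 15.8 kcal/mol at M06-2X/def2-TZVP and 11.7 kcal/mol at ωB97X-D/6-311+G(d,p).

For the whole step, from the separated reactants to the product, the calculation arrives at a reaction energy in electronic energy between the separate, relaxed molecules of the two sides at B3LYP-D3(BJ)/def2-SVP in the gas phase that comes to -70.3 kcal/mol. With the basis set alone replaced, the same geometries give a reaction energy in electronic energy between the separate, relaxed molecules of the two sides at B3LYP-D3(BJ)/def2-TZVP//B3LYP-D3(BJ)/def2-SVP in the gas phase that comes to -51.0 kcal/mol. Another functional on that basis set brings a reaction energy in electronic energy between the separate, relaxed molecules of the two sides at M06-2X/def2-TZVP//B3LYP-D3(BJ)/def2-SVP in the gas phase that comes to -58.5 kcal/mol. The remaining level, with both functional and basis set replaced, has a reaction energy in electronic energy between the separate, relaxed molecules of the two sides at ωB97X-D/6-311+G(d,p)//B3LYP-D3(BJ)/def2-SVP in the gas phase that comes to -67.5 kcal/mol.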